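In `C=C/[CH:8]=[N+:1](/C)[CH2-:5]` the nitrogen N1 bears a methyl group and a formal positive charge, C8 bears a vinyl group and one hydrogen, and C5 is a bare methylene end with the formal negative charge. In `c1coc(C[C:6]#[CH:4])n1` the terminal carbon C4 of the triple bond bears a hydrogen, and C6 bears a methylene group linked to the oxazole ring. The two ends of the one molecule can meet the two ends of the other in two ways, and two new carbon-carbon bonds form on each. On the substituted carbon at unsubstituted carbon path, C8-C4 and C5-C6 form, as in `C=C/[CH:8]=[N+:1](/C)[CH2-:5].c1coc(C[C:6]#[CH:4])n1>>C=C[C@@H:8]1[N:1](C)[CH2:5][C:6](Cc2ncco2)=[CH:4]1`. On the substituted carbon at substituted carbon path, C8-C6 and C5-C4 form, as in `C=C/[CH:8]=[N+:1](/C)[CH2-:5].c1coc(C[C:6]#[CH:4])n1>>C=C[C@@H:8]1[N:1](C)[CH2:5][CH:4]=[C:6]1Cc1ncco1`. On either path C8-N1 drops to a single bond and C4-C6 drops to a double bond. Each product holds a ring of five atoms. In `C=C[C@H:8]1[CH:4]=[C:6](Cc2ncco2)[CH2:5][N:1]1C` the oxazole-bearing methylene stands on the ring carbon next to the ring methylene C5, and in `C=C[C@H:8]1[C:6](Cc2ncco2)=[CH:4][CH2:5][N:1]1C` it stands on the ring carbon next to C8, the carbon with the vinyl group.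

The forecaster reasoned that C5 would be the most carbanion-like end, since the vinyl group on C8 would delocalize negative charge away from that carbon. It reasoned that the alkyl substituent on C6 would raise the electron density at C4, and it judged that C4 would have the larger coefficient in the accepting orbital. On electronic grounds alone the forecaster expected that C5 would pair with C4 and C8 with C6. The forecaster argued that this pairing would put both substituents side by side in the forming ring, while the other orientation would set each substituent opposite a hydrogen. It judged that this second effect would carry slightly more weight with a weakly polarized alkyne. The forecaster expected that the substituted carbon at unsubstituted carbon path would have the lower barrier, and it guessed a size for the gap.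

What follows is electronic energy at ωB97M-V/def2-TZVP on geometries from B3LYP-D3(BJ)/def2-SVP in the gas phase, with each barrier counted from the separated molecules, wherever nothing else is named. On the order of the two barriers, the blind forecast that the substituted carbon at unsubstituted carbon path would have the lower barrier does not hold: the barrier in electronic energy above the separated molecules at ωB97M-V/def2-TZVP//B3LYP-D3(BJ)/def2-SVP in the gas phase on the substituted carbon at substituted carbon path, -1.7 kcal/mol, is lower than that on the substituted carbon at unsubstituted carbon path, -0.4 kcal/mol. The blind forecast of 1.5 kcal/mol for the gap by which the substituted carbon at unsubstituted carbon path would lie below the other, both barriers taken in electronic energy above the separated molecules at ωB97M-V/def2-TZVP//B3LYP-D3(BJ)/def2-SVP in the gas phase, came out 2.8 kcal/mol too large. In the calculation, the barrier in electronic energy above the separated molecules at ωB97M-V/def2-TZVP//B3LYP-D3(BJ)/def2-SVP in the gas phase of the substituted carbon at unsubstituted carbon path lies 1.3 kcal/mol above that of the substituted carbon at substituted carbon path. The substituted carbon at substituted carbon path is favoured over the substituted carbon at unsubstituted carbon path, of the paths computed.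

Both paths pass through a transition state in which the reacting atoms form a ring of five atoms. The bond orders are of Wiberg's kind, in the IAO basis and the charges are IAO charges, at B3LYP-D3(BJ)/def2-SVP. The transition state is early in both paths. C5-C6 at the transition state of the substituted carbon at unsubstituted carbon path, 2.35 Å, is shorter than C8-C4, 2.51 Å. As for the progress of the two new bonds, C5-C6 and C8-C4 are about equally far along at the transition state of the substituted carbon at unsubstituted carbon path. C8-C6 at the transition state of the substituted carbon at substituted carbon path, 2.64 Å, is longer than C5-C4, 2.29 Å.

Charges come next. The two paths are about the same in the charge on C8 and the charge on C5, all at the transition state. The two alkyne carbons carry -0.24 e on C4 at the transition state of the substituted carbon at substituted carbon path and -0.06 e on C6. The same two carbons carry -0.25 e on C4 at the transition state of the substituted carbon at unsubstituted carbon path and -0.07 e on C6.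

For the two products, the reaction energy in electronic energy between the separate, relaxed molecules of the two sides at ωB97M-V/def2-TZVP//B3LYP-D3(BJ)/def2-SVP in the gas phase on the substituted carbon at substituted carbon path, -85.0 kcal/mol, and that on the substituted carbon at unsubstituted carbon path, -84.2 kcal/mol, are about the same. For the same two transition states, the barrier in electronic energy above the separated molecules at B3LYP-D3(BJ)/def2-SVP in the gas phase on the substituted carbon at unsubstituted carbon path, -2.8 kcal/mol, is higher than that on the substituted carbon at substituted carbon path, -5.6 kcal/mol.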